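We begin with the bonds that form and break, and we put the whole step on the board: `[CuH:1]<-1(<-[C]2N(CCN2c2c(C)cc(C)cc2C)c2c(C)cc(cc2C)C)<-[CH2:3]=[CH:2]1CON/C(=N\C1=NC(=O)C(=O)N1C(C)C)Nc1ccc(c(c1)Cl)Cl>>[Cu:1](<-[C]1N(CCN1c1c(C)cc(cc1C)C)c1c(C)cc(cc1C)C)[CH2:3][CH2:2]CON/C(Nc1cc(Cl)c(cc1)Cl)=N\C1=NC(=O)C(=O)N1C(C)C`. As the drawing has it, C2-H1 forms while Cu1-H1 and Cu1-C2 break. The drawing shows an insertion of an alkene into a copper-hydrogen bond that leaves copper on the end carbon. Now we look at what sits on the metal. In the starting complex Cu1 carries a dimesityl imidazolidinylidene carbene. Its ring has five members, with the carbene carbon between the two nitrogens, and that carbon stays on Cu1 from the start of the step to its end. Cu1 also carries H1, and it holds the alkene side-on through C2 and C3. C3 is the end carbon of the alkene, with two hydrogens of its own. C2 carries a side chain that ends in a guanidine unit, and this unit bears a dichlorophenyl ring and a five-membered ring with two carbonyl groups. The drawing of the end gives an alkyl copper with its carbene still in place. The neural network potential OrbMol v2 produced the geometries and energies; the potential was trained to reproduce ωB97M-V/def2-TZVPD, and geometries and energies carry a correction from a small network, which learned at that level from related steps but from none that leave copper on the end carbon. The drawing leaves some things open, and we put them as questions. Which way round does the hydride add to the alkene, and who chose that direction? The drawing set the direction of addition, the calculation did not choose it, and the direction with Cu1 on C2 is not told here. Does the hydride have another group of this molecule to go to first? Whether the hydride would take another group of the molecule first was not examined. And which spin state do we carry along the path? The complex was computed as a singlet at all three points. Now we take the shape point by point, and we keep our eyes on H1 as it travels from Cu1 to C2. In the first minimum Cu1-H1 is 1.57 Å, at the transition state 1.64 Å. At the saddle point C2-H1 comes to 1.57 Å. Next we turn to the carbon that receives the hydrogen, still held by the metal. Cu1-C2 is 2.02 Å in the first minimum and 2.03 Å in the transition state. The bond between the two alkene carbons comes after that. C2-C3 is 1.38 Å in the first minimum and 1.44 Å in the transition state. We walk on past the saddle point. Bond lengths at the end are not given, as too few were checked. We turn to the energies. Gas-phase electronic energy is meant, measured from the starting minimum. Going forward, the step asks for a climb of 14.6 kcal/mol to the saddle point. One starting conformer underlies the barrier. The second minimum sits 23.2 kcal/mol below the first. The electronic energies contain no zero-point energy, and a hydrogen moves in this step. Only this step of the cycle was computed.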